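Notes on one step. The forecaster could see the structures, the bonds that change, the level and the medium, and no computed number at all. The step as drawn: `CCOC(=O)[N-:1]/[N+:6](C)=[N:9]/C.C[C:4]#[CH:7]>>CCOC(=O)[N:1]1[N:6](C)[N:9](C)[CH:7]=[C:4]1C`. The step drawn here, read from left to right, is a 1,3-dipolar cycloaddition of an azimine to an alkyne. Partner A is `CCOC(=O)[N-:1]/[N+:6](C)=[N:9]/C`, which bears N1, N6 and N9, and partner B is `[CH:7]#[C:4]C`, which bears C4 and C7.

Read the drawing first. Partner A is a chain of three nitrogens. N1 carries the ester group and a formal negative charge. N6 sits in the middle with a methyl group and a formal positive charge. N9 carries a methyl group and is drawn double to N6. In partner B a triple bond joins C4, which carries the methyl group, to C7, which carries the hydrogen. N9-C7 and N1-C4 are the bonds that form, and N9-N6 drops to a single bond. The product has a double bond between C4 and C7 and a ring of five atoms: N1, N6, N9, C7 and C4. No formal charge remains in it.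

Now the forecaster's route from those structures. The forecaster reasoned that the ester group on N1 would spread out the negative charge and make N1 the less reactive end. It expected N9 with its lone methyl group to be the electrophilic end. It thought the methyl group on C4 would push electron density toward C7. C7 should then be the more nucleophilic and less hindered carbon. The forecaster concluded that N9-C7 would be the shorter forming bond at the transition state. N1-C4 should stay noticeably longer because it joins two substituted atoms. It guessed a length for each of the two.

On the barrier, the forecaster reasoned that the ester group would temper a reasonably reactive dipole. It assumed that partner B would offer no electronic activation. It expected an electronic barrier plus an entropic penalty for bringing two molecules into one rigid arrangement. The forecaster judged the transition state to sit in the central region of the path. It pictured both forming bonds still some way from their final lengths and the alkyne only partly bent.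

Now the calculation. The optimised saddle point has an N9-C7 distance of 2.08 Å at the transition state. The forecast of 2.10 Å for N9-C7 was 0.02 Å too long, which counts as a hit. The other forming bond comes in with an N1-C4 distance of 2.28 Å. The forecast of 2.40 Å for N1-C4 was 0.12 Å too long, which counts as a hit. For scale, the product has an N9-C7 distance of 1.41 Å at the product end of the path and an N1-C4 distance of 1.45 Å.

Next question: how much bonding exists at the saddle point? The bond orders are of Wiberg's kind, in the IAO basis and the charges are IAO charges, at B3LYP-D3(BJ)/def2-SVP. The new bonds show a bond order of 0.36 for N9-C7 at the transition state and a bond order of 0.26 for N1-C4. The bonds of the starting skeleton stand at a bond order of 1.34 for N9-N6, a bond order of 2.48 for C7-C4 and a bond order of 1.24 for N1-N6. N9-C7 has covered 33% of the way to its product bond order, and N1-C4 has covered 26% of the way to its product bond order. The two forming bonds have made 30% of their change in bond order on average. The same structure carries a synchronicity of 0.88 at the transition state. The blind forecast that the transition state would be central does not hold: the saddle point is early. The path has a single stage.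

What about the frontier orbitals of the two partners? Partner A has the HOMO of partner A at -6.2 eV at B3LYP-D3(BJ)/def2-SVP and the LUMO of partner A at -1.3 eV at B3LYP-D3(BJ)/def2-SVP. Partner B has the HOMO of partner B at -7.3 eV at B3LYP-D3(BJ)/def2-SVP and the LUMO of partner B at 1.3 eV at B3LYP-D3(BJ)/def2-SVP. The gap from the HOMO of partner B to the LUMO of partner A at B3LYP-D3(BJ)/def2-SVP, 6.0 eV, is smaller than the gap from the HOMO of partner A to the LUMO of partner B at B3LYP-D3(BJ)/def2-SVP, 7.5 eV.

Now the energies: energies are given in free energy (harmonic, 1 atm) at ωB97M-V/def2-TZVP//B3LYP-D3(BJ)/def2-SVP in the gas phase, unless something else is named, and a barrier is counted from the separated molecules. Start with what it costs to bend the partners into their saddle-point shapes. The electronic distortion energy of partner B at B3LYP-D3(BJ)/def2-SVP in the gas phase, 9.5 kcal/mol, is smaller than that of partner A, 11.9 kcal/mol. Opposite that cost stands an electronic interaction energy of -15.5 kcal/mol between the two distorted partners at the transition state at B3LYP-D3(BJ)/def2-SVP in the gas phase. The electronic profile has a barrier of 6.0 kcal/mol in electronic energy above the separated molecules at B3LYP-D3(BJ)/def2-SVP in the gas phase. For the continuum media, going from the gas phase to the SMD (solvation model based on density) continuum model of toluene at B3LYP-D3(BJ)/def2-SVP, in electronic energy, raises the barrier, counted from the separated molecules, by 1.8 kcal/mol. Likewise, going from the gas phase to the SMD (solvation model based on density) continuum model of acetonitrile at B3LYP-D3(BJ)/def2-SVP, in electronic energy, raises the barrier, counted from the separated molecules, by 3.8 kcal/mol. The step as a whole comes with a reaction energy of -45.1 kcal/mol in free energy (harmonic, 1 atm) between the separate, relaxed molecules of the two sides at ωB97M-V/def2-TZVP//B3LYP-D3(BJ)/def2-SVP in the gas phase.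

Last question: how high is the free-energy barrier? Keeping the structures of the saddle point and of the minima on both sides as B3LYP-D3(BJ)/def2-SVP gave them, the barrier in free energy (harmonic, 1 atm) above the separated molecules in the gas phase is 19.6 kcal/mol at B3LYP-D3(BJ)/def2-SVP, 26.6 kcal/mol at B3LYP/6-31G(d), 26.0 kcal/mol at M06-2X/def2-TZVP, 23.2 kcal/mol at PBE0-D3(BJ)/def2-TZVP and 25.7 kcal/mol at ωB97M-V/def2-TZVP. The blind forecast of 27.0 kcal/mol for the barrier in free energy (harmonic, 1 atm) above the separated molecules at ωB97M-V/def2-TZVP//B3LYP-D3(BJ)/def2-SVP in the gas phase was 1.3 kcal/mol too high, which counts as a hit.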